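Student: If someone sees only the drawn structures of this hydrogen exchange between an amine and an imine, how high a barrier and what kind of saddle point would they arrive at, and what does the calculation say?

Let us begin with what the forecaster could see. It had the two reactants, `C[N:8]=[CH2:6]` and `C=C(C)[CH:1](C)[NH2:3]`, and the two products, `[H]/[N:3]=[C:1](/C)C(=C)C` and `C[NH:8][CH3:6]`. It was also told which bonds change. It had no energy, no length and no bond order from any calculation.

The drawings themselves say this much. In the reactant amine, C1 carries H1 and N3 carries H3. In the products the former H1 sits on C6 and the former H3 on N8. Thus C6-H1 forms and N8-H3 forms, while H1-C1 breaks and H3-N3 breaks. C1-N3 rises to a double bond, and C6-N8 drops to a single bond. The six reacting atoms make up a ring of six at the transition state.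

Now the reasoning. The forecaster reasoned that one amine and one imine are exchanged for another such pair, so that the two sides should differ little in energy. It thought the product imine would be the steadier of the two imines, since it is substituted and conjugated with the neighbouring alkene group. The forecaster concluded that this release of energy would shift the transition state slightly toward the reactants, but that the position should remain central. For the barrier, the forecaster assumed a typical range for uncatalysed double hydrogen transfers between carbon-nitrogen units. It expected the allylic position of C1 to weaken H1-C1 and so to bring the barrier down somewhat. It also expected attraction between the two partners to reduce the value, and it guessed toward the lower part of its range. For the lengths, the forecaster pictured H1 roughly in the middle between C1 and C6. The forecaster thought that H3 would be only partly shifted toward N8, and that it should remain somewhat closer to N3.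

The energies are electronic energies at B3LYP-D3/TZVP in the gas phase, each side as the set optimised it, each molecule on its own: the energies and the saddle point come from the RGD1 data set, which assigned the saddle point to this reaction with a trained classifier and reports no path followed from it at a DFT level. Ours are the bond orders (Wiberg, IAO basis) and the IAO charges, at B3LYP-D3(BJ)/def2-SVP on the set's geometries.

We take the geometry of the saddle point before the energies. For the hydrogen between the two carbons, the optimised structure has C6-H1 measuring 1.27 Å at the transition state, with H1-C1 measuring 1.52 Å on its other side. On this forming bond, the forecast of 1.38 Å for C6-H1 was 0.11 Å too long, which counts as a hit. The hydrogen between the two nitrogens comes next: here we find N8-H3 measuring 1.50 Å and H3-N3 measuring 1.13 Å. The forecast of 1.45 Å for N8-H3 was 0.05 Å too short, which counts as a hit.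

The bond orders tell how far each bond has changed in this one picture. For the carbon pair: C6-H1 stands at 63% of its change in bond order, and H1-C1 stands at 65% of its change in bond order. For the nitrogen pair: N8-H3 stands at 29% of its change in bond order, and H3-N3 stands at 31% of its change in bond order. Set side by side, at the transition state, C6-H1 is further along than N8-H3, and at the transition state, H3-N3 is less advanced than H1-C1. The two skeletal bonds show a C1-N3 bond order of 1.30 at the transition state and a C6-N8 bond order of 1.34. The spread among the bonds is expressed by a synchronicity of 0.76 at the transition state. On average the four forming and breaking bonds stand at 47% of their change in bond order at the transition state. As to where the saddle point lies between the two sides, the blind forecast that the transition state would be central holds: the saddle point is central.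

That leaves the energies. Between the two sides the data set has a reaction energy that comes to -6.8 kcal/mol. At this level the products lie lower, as the forecaster expected, but by more than its guess of little difference would suggest. For the back reaction there is a 38.2 kcal/mol reverse barrier above the separate products. In the forward direction the calculation finds a barrier above the separate reactants that comes to 31.4 kcal/mol. Against that figure, the blind forecast of 27.0 kcal/mol for the barrier was 4.4 kcal/mol too low. A second calculation, at the more reliable ωB97M-V/def2-TZVP//B3LYP-D3(BJ)/def2-SVP and with each molecule at its lowest located minimum, gives this step a forward barrier of 38.5 kcal/mol.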